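What can be read off the drawn structures? Both ethers, `[CH2:9]=[CH:6][O:1][CH2:2]/[CH:5]=[CH:8]/C(C)(C)C` and `[CH2:9]=[CH:6][O:1][CH2:2]/[CH:5]=[CH:8]/C1CC1`, carry a vinyl unit, C6 and C9, on O1 and an allyl chain that runs from O1 through C2 and C5 to C8. The one difference is the group on C8: tert-butyl in one member, cyclopropyl in the other. C8 is itself a reacting atom, the one that gains a bond. In the step, C9-C8 forms and O1-C2 breaks, in a chair where the reacting atoms form a ring of six atoms. The varied group thus stands directly on a bond-forming end. What should such a change do to the barrier?

The forecaster reasoned that the tert-butyl group would give nothing electronically beyond weak donation. It expected the three methyl groups to be pushed toward the hydrogens on C9 as C8 turns tetrahedral, and that push should cost something. The forecaster thought that the cyclopropyl group could overlap its bent ring bonds with the p orbital on C8. That conjugation would be lost on the way to the transition state and would by itself raise the barrier slightly. The forecaster argued that radical-like character at the bond-forming termini should be stabilised by the ring, and that this would more than compensate. It also pictured the ring as a slimmer group facing the forming bond. The forecaster expected the cyclopropyl member to have the lower barrier, and it guessed the size of the gap.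

Energies are given in electronic energy at ωB97M-V/def2-TZVP//B3LYP-D3(BJ)/def2-SVP in the gas phase, unless something else is named, and a barrier is counted from the reactant at its lowest located minimum. The blind forecast that the cyclopropyl member would have the lower barrier holds: the barrier in electronic energy above the reactant at its lowest located minimum at ωB97M-V/def2-TZVP//B3LYP-D3(BJ)/def2-SVP in the gas phase for the tert-butyl member, 34.5 kcal/mol, is higher than that for the cyclopropyl member, 33.1 kcal/mol. On the size of the gap, the blind forecast of 1.5 kcal/mol for the gap by which the cyclopropyl member would lie below the other, both barriers taken in electronic energy above the reactant at its lowest located minimum at ωB97M-V/def2-TZVP//B3LYP-D3(BJ)/def2-SVP in the gas phase, came out 0.1 kcal/mol too large, which counts as a hit. From one group to the other on C8, the barrier in electronic energy above the reactant at its lowest located minimum at ωB97M-V/def2-TZVP//B3LYP-D3(BJ)/def2-SVP in the gas phase of the cyclopropyl member lies 1.4 kcal/mol below that of the tert-butyl member.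

What has to be known next is what each transition state looks like. For that, the bond orders are of Wiberg's kind, in the IAO basis and the charges are IAO charges, at B3LYP-D3(BJ)/def2-SVP. The varied group sits on C8. The bond to ask about is C9-C8, and then O1-C2 beside it. At the transition state of the tert-butyl member, O1-C2 is further along than C9-C8. And with the ring on C8? At the transition state of the cyclopropyl member, C9-C8 is less advanced than O1-C2.

How much of the change has each member made by then, and what do the charges on the reacting atoms say? The two members are about the same in the mean share of their change in bond order that the two forming and breaking bonds have made, the charge on C9, the charge on O1, the charge on C2, the charge on C8 and the synchronicity, all at the transition state. Where on the path does the saddle point lie? The transition state is central in both members.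

Where does the step end? The reaction energy in electronic energy between the separate, relaxed molecules of the two sides at ωB97M-V/def2-TZVP//B3LYP-D3(BJ)/def2-SVP in the gas phase for the tert-butyl member, -14.1 kcal/mol, and that for the cyclopropyl member, -14.6 kcal/mol, are about the same.

What remains to be asked is how far the effect hangs on the method of calculation. The barrier in electronic energy above the reactant at its lowest located minimum at B3LYP-D3(BJ)/def2-SVP in the gas phase for the tert-butyl member, 28.8 kcal/mol, is higher than that for the cyclopropyl member, 27.7 kcal/mol.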